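Study note, odd oxygen transfer. The forecaster could see the drawn structures, the bonds that change, the level, the medium and what was asked, and it could see no number from the calculation. So start where it started, with the step as drawn: `C[CH:5](C)[OH:6].CC(O)[N:8](C)C>>C[CH2:5]C.CC(O)[N+:8](C)(C)[O-:6]`. Partner A is `CC(O)[N:8](C)C`, which bears N8, and partner B is `C[CH:5](C)[OH:6]`, which bears H6, C5 and O6. On partner B, O6 carries H6 and sits on C5, and C5 also bears two methyl groups. On partner A, N8 carries two methyl groups and a carbon that bears a hydroxyl group and a methyl group. Across the arrow, N8-O6 and C5-H6 form while O6-H6 and C5-O6 break, so O6 passes from C5 to N8 and H6 passes from O6 to C5. In the product `CC(O)[N+:8](C)(C)[O-:6]`, N8 has a positive formal charge and O6 a negative one.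

The forecaster reasoned that the two bonds lost are among the strongest single bonds of a saturated molecule. It judged the new nitrogen-oxygen bond to be weak and polar. It concluded that the carbon-hydrogen bond would recover only part of the loss. The forecaster thought that H6 would have to migrate across a tight angle. The forecaster assumed that nothing around the molecules would stabilise the charge-separated product. It expected the step to be strongly uphill overall. The forecaster expected a late transition state, with the breaking bonds largely gone and the forming bonds fairly well developed. The forecaster guessed a figure for the barrier and for the lengths of N8-O6 and C5-H6 at the transition state.

Now the calculation, energy first. Barriers are counted from the separated molecules; unless something else is named they are given in electronic energy, in the gas phase, at B3LYP-D3(BJ)/def2-SVP. The calculation gives a barrier of 84.1 kcal/mol in electronic energy above the separated molecules at B3LYP-D3(BJ)/def2-SVP in the gas phase. The blind forecast of 88.0 kcal/mol for the barrier in electronic energy above the separated molecules at B3LYP-D3(BJ)/def2-SVP in the gas phase came out 3.9 kcal/mol too high.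

Split by partner, the bill opens with 97.3 kcal/mol of electronic energy to distort partner B into its transition-state shape at B3LYP-D3(BJ)/def2-SVP in the gas phase. Partner A needs 2.0 kcal/mol of electronic energy to distort partner A into its transition-state shape at B3LYP-D3(BJ)/def2-SVP in the gas phase. The two reshaped molecules then meet with an electronic interaction energy of -15.1 kcal/mol between the two distorted partners at the transition state at B3LYP-D3(BJ)/def2-SVP in the gas phase.

On to the geometry of the saddle point, one new bond at a time. The optimised structure has N8-O6 at 1.97 Å at the transition state, against N8-O6 at 1.35 Å at the product end of the path. The blind forecast of 1.85 Å for N8-O6 at the transition state came out 0.12 Å too short, which counts as a hit. The second new bond comes in with C5-H6 at 1.30 Å, against C5-H6 at 1.10 Å at the product end of the path. The blind forecast of 1.35 Å for C5-H6 at the transition state came out 0.05 Å too long, which counts as a hit. The old bonds start from O6-H6 at 0.99 Å at the reactant end of the path and C5-O6 at 1.41 Å. At the saddle point the structure has O6-H6 at 1.13 Å at the transition state and C5-O6 at 2.14 Å.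

Next, charge and bond orders. By bond order is meant the Wiberg bond order in the IAO basis, by charge the IAO charge. Partner A has given up 0.34 e of charge at the transition state, and partner B has taken up 0.34 e of charge at the transition state. For the new bonds, the saddle point carries an N8-O6 bond order of 0.34 at the transition state and a C5-H6 bond order of 0.39. For the old ones, the bond order of C5-O6 at the transition state, 0.39, is smaller than that of O6-H6, 0.51.

How far has each bond come? N8-O6 stands at 29% of its change in bond order at the transition state, and C5-H6 stands at 41% of its change in bond order. O6-H6 stands at 34% of its change in bond order, and C5-O6 stands at 61% of its change in bond order. Along the path C5-O6 changes before N8-O6. Along the path the bonds change in one stage. The last two figures to note: on average the four forming and breaking bonds stand at 41% of their change in bond order at the transition state, with a synchronicity of 0.84 at the transition state. The blind forecast that the transition state would be late does not hold: this is a central transition state. B3LYP-D3(BJ)/def2-SVP puts this step's barrier too low: on the same geometries ωB97M-V/def2-TZVP gives 94.1 kcal/mol.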